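A forecaster looking at this step has the drawn structures and the list of bonds that change, with the level of the calculation and the medium named; it has none of the calculated energies, lengths or bond orders. The reaction as drawn is `O=[C:4]1[CH2:9][C:6](Br)=[CH:1][C@@H:8](c2ccccc2)[O:7]1>>O=[C:4]=[O:7].Br[C:6](=[CH2:9])/[CH:1]=[CH:8]\c1ccccc1`. The step drawn here, read from left to right, is a retro-hetero-Diels-Alder loss of carbon dioxide from a 3,6-dihydro-2-pyranone to a diene.

The reactant is a six-membered lactone ring. The carbonyl carbon C4 is bonded to the methylene carbon C9 and to the ring oxygen O7. C9 is bonded to the bromine-bearing carbon C6, C6 to the alkene carbon C1, C1 to the phenyl-bearing carbon C8, and C8 to O7. Two bonds break, C9-C4 and C8-O7. C6-C1 drops to a single bond. C9-C6 rises to a double bond, C1-C8 rises to a double bond, and O7-C4 rises to a double bond. C4 and O7 leave with the carbonyl oxygen as carbon dioxide, and C9, C6, C1 and C8 remain as the diene, with bromine on C6 and the phenyl group on C8.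

The forecaster reasoned that the two cleavages should be unequal. As C8-O7 stretches, positive character on C8 should spread into the phenyl group, and the ester carbonyl should accept the negative charge. It reasoned that C9-C4, a plain carbon-carbon bond to a methylene, would have no comparable help and would trail. The forecaster expected C8-O7 at the transition state to be stretched further than C9-C4, with both bonds beyond normal lengths and neither one broken. The forecaster thought that help at the benzylic end should ease the climb, but that two single bonds breaking in one step through a rigid cyclic arrangement would work against it. The ring should still be recognizable at the transition state, with the new double bonds only partly formed, and the forecaster concluded that the transition state would sit in the centre of the path.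

The energies come next, and energies are given in electronic energy at ωB97M-V/def2-TZVP//B3LYP-D3(BJ)/def2-SVP in the gas phase, unless something else is named, and a barrier is counted from the minimum at the reactant end of the path. The energy balance of the step is a reaction energy of -0.1 kcal/mol in electronic energy between the minima at the two ends of the path at ωB97M-V/def2-TZVP//B3LYP-D3(BJ)/def2-SVP in the gas phase. The climb to the transition state comes out as a barrier in electronic energy above the minimum at the reactant end of the path at ωB97M-V/def2-TZVP//B3LYP-D3(BJ)/def2-SVP in the gas phase that comes to 44.8 kcal/mol. The blind forecast of 37.0 kcal/mol for the barrier in electronic energy above the minimum at the reactant end of the path at ωB97M-V/def2-TZVP//B3LYP-D3(BJ)/def2-SVP in the gas phase was 7.8 kcal/mol too low.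

The saddle point has a single imaginary frequency of 479i cm-1, and the path runs in one stage. Of the stretching of the two breaking bonds in the imaginary mode, C9-C4 makes up 65%.

Turning to the geometry, the path takes the carbon-carbon bond from a C9-C4 distance of 1.53 Å at the reactant end of the path to a C9-C4 distance of 1.76 Å at the transition state. The forecast of 2.02 Å for C9-C4 was 0.26 Å too long. The carbon-oxygen bond goes from a C8-O7 distance of 1.45 Å at the reactant end of the path to a C8-O7 distance of 2.28 Å at the transition state. The forecast of 2.20 Å for C8-O7 was 0.08 Å too short, which counts as a hit.

For the bonding at this point, the charges are IAO charges and the bond orders are of Wiberg's kind, in the IAO basis, at B3LYP-D3(BJ)/def2-SVP. The bonds bound for the diene and for carbon dioxide carry a C9-C6 bond order of 1.27 at the transition state, a C1-C8 bond order of 1.42 and an O7-C4 bond order of 1.52. The double bond of the ring as drawn carries a C6-C1 bond order of 1.43. Of the two breaking bonds, the bond order of C9-C4 at the transition state, 0.62, is larger than that of C8-O7, 0.21. C9-C4 has covered 35% of the way to its product bond order at the transition state, while C8-O7 has covered 77% of the way to its product bond order. At the transition state, C9-C4 is less advanced than C8-O7. The step has a synchronicity of 0.62 at the transition state. The two breaking bonds have made 56% of their change in bond order on average at the transition state. The blind forecast that the transition state would be central holds: the transition state is central.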